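Take the reactant end of the path, with every bond as drawn on the left of this reaction: `C[N+:5](=[CH2:1])[CH-:9]/[C:6](C)=[C:7](/c1ncco1)[CH3:4]>>C[N:5]([CH3:1])/[CH:9]=[C:6](/C)[C:7](c1ncco1)=[CH2:4]`. The step drawn here, read from left to right, is a [1,6] shift of hydrogen from a methyl group, cis to the dipole on the far carbon of the vinyl group, to the methylene end of a vinyl azomethine ylide, giving an N-methyl-1-aminodiene.

Read the left side atom by atom. N5 carries the positive charge, a methyl group and a double bond to the methylene carbon C1. N5 also holds C9, a carbon with one hydrogen and the negative charge. C9 is joined to C6, which bears a methyl group and a double bond to C7. C7 has two further neighbours: the oxazole ring, attached through its carbon between oxygen and nitrogen, and the methyl carbon C4. One of the hydrogens on C4 is H4. Traced from C4 to C1, the chain of atoms runs C4, C7, C6, C9, N5, C1, and H4 leaves one end of this chain and lands on the other.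

Now the right side. The former H4 sits on C1, which is a methyl group on N5, and N5 is a neutral nitrogen. C9 carries one hydrogen and a double bond to C6, with N5 still attached. C6 keeps its methyl group, and C7 keeps the oxazole ring. C4 is now a methylene carbon on C7. One hydrogen travels: H4-C1 forms and H4-C4 breaks. The drawing also moves double bonds. C4-C7 rises to a double bond, and C6-C9 rises to a double bond. C7-C6 drops to a single bond, and N5-C1 drops to a single bond.

For the numbers, the level is B3LYP-D3(BJ)/def2-SVP in the gas phase, the energies are given in electronic energy and a barrier is counted from the minimum at the reactant end of the path, unless something else is named. By bond order is meant the Wiberg bond order in the IAO basis.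

The atoms to watch are H4, C1 and C4. The point at 5% of the stretch of the path in which the bonds change has an electronic energy at B3LYP-D3(BJ)/def2-SVP in the gas phase of 1.2 kcal/mol above the minimum at the reactant end of the path, with 1.90 Å for H4-C1 (bond order 0.10), 1.13 Å for H4-C4 (0.84). The path has a single stage.

Where does the transition state lie? The transition state comes at 43% of the stretch of the path in which the bonds change. How high is the climb to that point? The climb comes out as a 4.2 kcal/mol barrier at B3LYP-D3(BJ)/def2-SVP in the gas phase, in electronic energy, above the minimum at the reactant end of the path. Beside it stands a 6.5 kcal/mol barrier at ωB97M-V/def2-TZVP//B3LYP-D3(BJ)/def2-SVP in the gas phase, in electronic energy, above the minimum at the reactant end of the path. How far have the bond changes come at the transition state? Judged by how far the bond changes have come at the transition state, 38% on average (under 40% early, over 60% late), the transition state is early; the per cent of the stretch says where it lies on the way, which is another measure.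

The atoms to look at again are H4, C1 and C4. The point at 75% of the stretch of the path in which the bonds change has an electronic energy at B3LYP-D3(BJ)/def2-SVP in the gas phase of 7.9 kcal/mol below the minimum at the reactant end of the path, with 1.12 Å for H4-C1 (bond order 0.83), 1.75 Å for H4-C4 (0.11). The path goes on beyond the point at 75% of that stretch: the energy there is still 10.2 kcal/mol above the minimum at the product end of the path. The step has a -18.1 kcal/mol reaction energy at B3LYP-D3(BJ)/def2-SVP in the gas phase, in electronic energy, between the minima at the two ends of the path.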